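A note for later, on one step: `CCC=[C:7]=[O:8].C[C:6](F)=[C:9]=O>>CC/C=[C:7]1\[O:8][C:9](=O)[C@@:6]1(C)F`.

At first sight the forecaster thought that the two cumulenes would close through a single, strongly asynchronous transition state.

As drawn, from left to right, this step is a [2+2] cycloaddition of two ketenes to a 4-alkylidene beta-lactone (the diketene type).

Partner A is `CCC=[C:7]=[O:8]`, which bears C7 and O8, and partner B is `C[C:6](F)=[C:9]=O`, which bears C6 and C9.

The forecaster reasoned that C6 would attack the central carbon C7 as a nucleophile. It thought that the methyl group and the fluorine lone pairs would enrich C6, which is probably mistaken: they tend to push π density towards C9, and C6 owes its nucleophilicity to the ketene oxygen. C7 next to its cumulated oxygen should be a good acceptor. The bond C9-O8 was expected to close later, as negative charge built on O8 swung round to C9. The forecaster expected C6-C7 to be well advanced at the saddle point and C9-O8 to be still long. Turning to the barrier, the forecaster argued that both cumulenes would have to bend, and that this would need considerable distortion. It assumed that nothing around the molecules would stabilise the polarised transition state. The forecaster thought that fluorine on C6 would not lower the barrier much, and that the alkyl groups would add a mild cost at the quaternary centre. One bond would be largely made and the other barely started at the saddle point, and the step should be clearly exothermic. The forecaster concluded that the transition state would be central.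

Now the calculation, beginning with the frontier orbitals of the two molecules. Partner A has the HOMO of partner A at -6.3 eV at B3LYP-D3(BJ)/def2-SVP and the LUMO of partner A at -1.0 eV at B3LYP-D3(BJ)/def2-SVP. Partner B has the HOMO of partner B at -6.2 eV at B3LYP-D3(BJ)/def2-SVP and the LUMO of partner B at -1.9 eV at B3LYP-D3(BJ)/def2-SVP. Pairing them across the two molecules, the gap from the HOMO of partner B to the LUMO of partner A at B3LYP-D3(BJ)/def2-SVP, 5.2 eV, is larger than the gap from the HOMO of partner A to the LUMO of partner B at B3LYP-D3(BJ)/def2-SVP, 4.3 eV.

On to the geometry. For the carbon-carbon bond, the optimised structures give a C6-C7 distance of 1.52 Å at the product end of the path and a C6-C7 distance of 1.80 Å at the transition state. The forecast of 2.05 Å for C6-C7 came out 0.25 Å too long.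

The carbon-oxygen bond of the ring has a C9-O8 distance of 1.39 Å at the product end of the path and a C9-O8 distance of 2.73 Å at the transition state. The forecast of 2.45 Å for C9-O8 came out 0.28 Å too short.

Energies come next, and the convention needs fixing once: energies are given in enthalpy at ωB97M-V/def2-TZVP//B3LYP-D3(BJ)/def2-SVP in the gas phase, unless something else is named, and a barrier is counted from the separated molecules. The step as a whole comes with a -40.0 kcal/mol reaction energy in enthalpy between the separate, relaxed molecules of the two sides at ωB97M-V/def2-TZVP//B3LYP-D3(BJ)/def2-SVP in the gas phase. The climb itself is a barrier in enthalpy above the separated molecules at ωB97M-V/def2-TZVP//B3LYP-D3(BJ)/def2-SVP in the gas phase that comes to 14.4 kcal/mol. The blind forecast of 27.0 kcal/mol for the barrier in enthalpy above the separated molecules at ωB97M-V/def2-TZVP//B3LYP-D3(BJ)/def2-SVP in the gas phase came out 12.6 kcal/mol too high.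

What remains is the electronic side of the path, and then how far each bond has come. Bond orders are Wiberg bond orders in the IAO basis and charges are IAO charges, at B3LYP-D3(BJ)/def2-SVP. On the carbon of partner A, the calculation has 0.41 e on C7 at the reactant end of the path and 0.28 e on C7 at the transition state. Its oxygen carries -0.30 e on O8 at the reactant end of the path and -0.50 e on O8 at the transition state. In partner B, the methyl-bearing carbon has 0.09 e on C6 at the reactant end of the path and 0.21 e on C6 at the transition state. The carbonyl carbon of that partner has 0.38 e on C9 at the reactant end of the path and 0.49 e on C9 at the transition state.

The two new bonds stand at a bond order of 0.53 for C6-C7 and a bond order of 0.10 for C9-O8. The two bonds of the old cumulenes have a bond order of 1.20 for C6-C9 and a bond order of 1.60 for C7-O8. Along the path the bonds change in one stage. C6-C7 has made 55% of its change in bond order at the transition state, and C9-O8 has made 9% of its change in bond order. On average the two forming bonds stand at 32% of their change in bond order, with a synchronicity of 0.29 at the transition state. The blind forecast that the transition state would be central does not hold: the transition state is early.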